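Start with what is drawn: `C/[CH:7]=[CH:3]/[CH:1]=[CH:9]/Cl.FC[CH:4]=[O:2]>>C[C@@H:7]1[CH:3]=[CH:1][C@H:9](Cl)[O:2][C@H:4]1CF`. What sits on the reacting atoms? C9 carries the chlorine and C7 carries a methyl group, while C4 is the aldehyde carbon with a fluoromethyl group beside it. As drawn, C7-C4 and C9-O2 form, C4-O2 drops to a single bond, C3-C1 rises to a double bond, and C7-C3 and C1-C9 drop to single bonds. The product is a six-membered ring holding one oxygen.

The step drawn here, read from left to right, is a hetero-Diels-Alder reaction of a diene with a heterodienophile.

What should such a pairing cost? The forecaster reasoned that a carbonyl was a poor partner for a simple hydrocarbon diene because its double bond was strong and polarised. The forecaster thought that the fluoromethyl group would help somewhat by induction. The chlorine on C9 should add only a little donor character, since it should also withdraw. The forecaster expected a barrier above that of an all-carbon pairing. The forecaster reasoned that two pi bonds were traded for two single bonds. It expected a smaller gain than in an all-carbon case, because a new carbon-oxygen bond would replace a strong carbonyl pi bond.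

Which barrier, though? The setting, unless another is named: electronic energy, ωB97M-V/def2-TZVP//B3LYP-D3(BJ)/def2-SVP, the gas phase, with a barrier measured from the separated molecules. This step's numbers are for its exo transition state, which lies above the endo one. The calculation arrives at a barrier of 25.7 kcal/mol at ωB97M-V/def2-TZVP//B3LYP-D3(BJ)/def2-SVP in the gas phase, in electronic energy, above the separated molecules. On the height of that climb, the blind forecast of 27.0 kcal/mol for the barrier in electronic energy above the separated molecules at ωB97M-V/def2-TZVP//B3LYP-D3(BJ)/def2-SVP in the gas phase lies 1.3 kcal/mol over the calculated value and counts as a hit.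

Does the bare electronic energy tell enough? Zero-point vibration is the first term to ask about, and the calculation has a barrier of 28.2 kcal/mol at ωB97M-V/def2-TZVP//B3LYP-D3(BJ)/def2-SVP in the gas phase, in electronic energy with zero-point energy, above the separated molecules. The next kind of energy is enthalpy, with a barrier of 27.0 kcal/mol at ωB97M-V/def2-TZVP//B3LYP-D3(BJ)/def2-SVP in the gas phase, in enthalpy, above the separated molecules. Free energy is the next question, and here the answer is a barrier of 41.7 kcal/mol at ωB97M-V/def2-TZVP//B3LYP-D3(BJ)/def2-SVP in the gas phase, in free energy (harmonic, 1 atm), above the separated molecules. The barrier, counted from the separated molecules, rises by 16.0 kcal/mol when free energy (harmonic, 1 atm) takes the place of electronic energy at B3LYP-D3(BJ)/def2-SVP in the gas phase. How much hangs on the low modes? Their separate treatment yields a barrier of 42.0 kcal/mol at ωB97M-V/def2-TZVP//B3LYP-D3(BJ)/def2-SVP in the gas phase, in free energy (low modes after Grimme, 1 atm), above the separated molecules.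

The pressure behind those figures is also a choice. A standard state fixes the reference to which each species' free energy refers, and the molar standard state of a dissolved species takes it at unit concentration. That reference yields a barrier of 39.8 kcal/mol at ωB97M-V/def2-TZVP//B3LYP-D3(BJ)/def2-SVP in the gas phase, in free energy (harmonic, 1 M), above the separated molecules. Its low-mode counterpart is a barrier of 40.1 kcal/mol at ωB97M-V/def2-TZVP//B3LYP-D3(BJ)/def2-SVP in the gas phase, in free energy (low modes after Grimme, 1 M), above the separated molecules.

What of the method itself? On the geometries optimised at B3LYP-D3(BJ)/def2-SVP, the saddle point's and those of the minima on both sides, the barrier in electronic energy above the separated molecules in the gas phase comes to 19.3 kcal/mol at B3LYP-D3(BJ)/def2-SVP, 23.9 kcal/mol at M06-2X/6-311+G(d,p), 25.7 kcal/mol at M06-2X/def2-TZVP, 26.0 kcal/mol at ωB97X-D/6-311+G(d,p) and 25.7 kcal/mol at ωB97M-V/def2-TZVP. How far does each move from the geometry's own level? Set against B3LYP-D3(BJ)/def2-SVP, M06-2X/6-311+G(d,p)//B3LYP-D3(BJ)/def2-SVP raises the barrier, counted from the separated molecules, by 4.6 kcal/mol; both barriers are in electronic energy in the gas phase. Next, set against B3LYP-D3(BJ)/def2-SVP, M06-2X/def2-TZVP//B3LYP-D3(BJ)/def2-SVP raises the barrier, counted from the separated molecules, by 6.4 kcal/mol; both barriers are in electronic energy in the gas phase. And lastly, set against B3LYP-D3(BJ)/def2-SVP, ωB97X-D/6-311+G(d,p)//B3LYP-D3(BJ)/def2-SVP raises the barrier, counted from the separated molecules, by 6.7 kcal/mol; both barriers are in electronic energy in the gas phase.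

Where does the step lead? The path ends with a reaction energy of -29.8 kcal/mol at ωB97M-V/def2-TZVP//B3LYP-D3(BJ)/def2-SVP in the gas phase, in electronic energy, between the minima at the two ends of the path. The geometry's own level shows a reaction energy of -28.8 kcal/mol at B3LYP-D3(BJ)/def2-SVP in the gas phase, in electronic energy, between the minima at the two ends of the path. The two sides also show a reaction energy of -33.3 kcal/mol at ωB97M-V/def2-TZVP//B3LYP-D3(BJ)/def2-SVP in the gas phase, in electronic energy, between the separate, relaxed molecules of the two sides. The blind forecast of -20.0 kcal/mol for the reaction energy in electronic energy between the separate, relaxed molecules of the two sides at ωB97M-V/def2-TZVP//B3LYP-D3(BJ)/def2-SVP in the gas phase lies 13.3 kcal/mol over the calculated value.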